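`C=[CH:1]C.N[NH:5][CH:9]=O`

Four atoms make up the ring in which the bonds change: C1, H1, N5 and C9. A sceptic asks what these atoms are before anything else, and the drawn reaction answers that: `C=[CH:1]C.N[NH:5][CH:9]=O>>C=[C:1](C)[CH:9]=O.N[NH2:5]`. On the left, C1 is the middle carbon of a three-carbon chain; it carries the double bond to the methylene end, a methyl group and H1. In the other molecule, N5 carries a second nitrogen, a hydrogen and the carbon C9, and C9 bears the oxygen through a carbon-oxygen double bond. Read across the arrow, C1-C9 forms and H1-N5 forms, while C1-H1 breaks and N5-C9 breaks. So C9 passes from N5 to C1, and H1 passes from C1 to N5.

The drawing shows only the two ends. What it leaves open has to be asked plainly. How high is the barrier across this ring? Where on the path does the transition state lie? Do the four bonds change together or one after the other? How many stages does the path have?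

Any number needs its terms stated, and these come now. Barriers are counted from the complex of the two partners; unless something else is named they are given in electronic energy, in the gas phase, at B3LYP-D3(BJ)/def2-SVP. Bond orders are Wiberg bond orders in the IAO basis.

What has to be known at the outset of the stretch is where the atoms stand: C9 against C1, H1 against N5, and the two bonds C1-H1 and N5-C9. At 1% of the stretch of the path in which the bonds change the electronic energy at B3LYP-D3(BJ)/def2-SVP in the gas phase is 19.5 kcal/mol above the complex of the two partners, with C1-C9 at 2.48 Å (bond order 0.03), H1-N5 at 1.88 Å (0.03), C1-H1 at 1.07 Å (0.89), N5-C9 at 1.40 Å (1.12).

Now the saddle point, and the doubter's question has two parts: where is it, and how high? The transition state comes at 40% of the stretch of the path in which the bonds change, and judged by how far the bond changes have come, the transition state is central. The calculation gives a 72.0 kcal/mol barrier in electronic energy above the complex of the two partners at B3LYP-D3(BJ)/def2-SVP in the gas phase. Beside it stands a 75.4 kcal/mol barrier in electronic energy above the complex of the two partners at ωB97M-V/def2-TZVP//B3LYP-D3(BJ)/def2-SVP in the gas phase.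

A height says nothing on the bonds themselves. Which of them has come how far at the transition state? At the transition state, C1-H1 is further along than C1-C9, and at the transition state, C1-H1 is further along than N5-C9. C1-C9 and N5-C9 are about equally far along at the transition state.

One point alone covers a small part of the path. At which place does each bond reach the midpoint of its change? C1-H1 is half changed at 37% of the stretch of the path in which the bonds change, and H1-N5 is half changed at 40% of that stretch. C1-C9 is half changed at 42% of that stretch, and N5-C9 is half changed at 54% of that stretch.

Does anything divide the path? The path has a single stage.

Beyond the saddle point, the same four distances need inspecting again, with N5-C9 in particular and the place of H1 between C1 and N5. At 49% of the stretch of the path in which the bonds change the electronic energy at B3LYP-D3(BJ)/def2-SVP in the gas phase is 59.6 kcal/mol above the complex of the two partners, with C1-C9 at 1.92 Å (bond order 0.66), H1-N5 at 1.04 Å (0.79), C1-H1 at 1.84 Å (0.07), N5-C9 at 1.62 Å (0.67). At 49% of that stretch the path is not yet at its end: the energy there lies 47.2 kcal/mol above the minimum at the product end of the path. The calculation finds a reaction energy in electronic energy between the minima at the two ends of the path at B3LYP-D3(BJ)/def2-SVP in the gas phase that comes to 12.4 kcal/mol.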